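`C[C:5]1=[CH:3][S:6][C@H:8]1OC(F)(F)F`

Let us begin with what stands on the board. The reactant is a four-membered ring of C3, C5, C8 and S6. C8 carries a hydrogen and the trifluoromethoxy group and is bonded to the sulfur. Its other ring neighbour, C5, carries the methyl group. C3 carries a hydrogen and closes the ring between C5 and S6.

Drawn out, the step is `C[C:5]1=[CH:3][S:6][C@H:8]1OC(F)(F)F>>C/[C:5]([CH:3]=[S:6])=[CH:8]\OC(F)(F)F`.

Reading across the arrow, S6-C8 breaks and the ring opens. C3-C5 drops to a single bond, while S6-C3 and C5-C8 each rise to a double bond. The step drawn here, read from left to right, is a four-electron ring opening of a 2H-thiete.

The saddle point and the minima on both sides are optimised at B3LYP-D3(BJ)/def2-SVP, and every other level here is a single point on those geometries. So we have two open questions. How high is the saddle point above the ring? And what does each level give for the barrier and the reaction energy?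

Energies are given in electronic energy at B3LYP-D3(BJ)/def2-SVP in the gas phase and a barrier is counted from the reactant at its lowest located minimum, unless something else is named. The climb to the saddle point comes to a 16.3 kcal/mol barrier at B3LYP-D3(BJ)/def2-SVP in the gas phase, in electronic energy, above the reactant at its lowest located minimum. For the whole step the calculation finds a -11.9 kcal/mol reaction energy at B3LYP-D3(BJ)/def2-SVP in the gas phase, in electronic energy, between the reactant and the product, each at its lowest located minimum.

Now we take away the dispersion term and keep the basis set. The saddle point then stands at a 16.0 kcal/mol barrier at B3LYP/def2-SVP//B3LYP-D3(BJ)/def2-SVP in the gas phase, in electronic energy, above the reactant at its lowest located minimum. The whole step comes to a -12.3 kcal/mol reaction energy at B3LYP/def2-SVP//B3LYP-D3(BJ)/def2-SVP in the gas phase, in electronic energy, between the reactant and the product, each at its lowest located minimum. At B3LYP-D3(BJ)/def2-SVP, in electronic energy, the D3(BJ) dispersion term moves the barrier, counted from the reactant at its lowest located minimum, by 0.3 kcal/mol: the two values count as about the same.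

Next we restore the dispersion term and change the basis set alone. On those geometries the climb comes to a 16.8 kcal/mol barrier at B3LYP-D3(BJ)/def2-TZVP//B3LYP-D3(BJ)/def2-SVP in the gas phase, in electronic energy, above the reactant at its lowest located minimum. Across the step we have a -10.9 kcal/mol reaction energy at B3LYP-D3(BJ)/def2-TZVP//B3LYP-D3(BJ)/def2-SVP in the gas phase, in electronic energy, between the reactant and the product, each at its lowest located minimum. With B3LYP-D3(BJ)/def2-SVP as the reference, B3LYP-D3(BJ)/def2-TZVP//B3LYP-D3(BJ)/def2-SVP moves the barrier, counted from the reactant at its lowest located minimum, by no more than 0.5 kcal/mol, in electronic energy in the gas phase: the two values count as about the same.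

Now we change the functional and return to the basis set we began with. On the same geometries the saddle point stands at a 21.0 kcal/mol barrier at ωB97X-D/def2-SVP//B3LYP-D3(BJ)/def2-SVP in the gas phase, in electronic energy, above the reactant at its lowest located minimum. The whole step comes to a -7.6 kcal/mol reaction energy at ωB97X-D/def2-SVP//B3LYP-D3(BJ)/def2-SVP in the gas phase, in electronic energy, between the reactant and the product, each at its lowest located minimum. With B3LYP-D3(BJ)/def2-SVP as the reference, ωB97X-D/def2-SVP//B3LYP-D3(BJ)/def2-SVP gives a barrier, counted from the reactant at its lowest located minimum, that is 4.7 kcal/mol higher, in electronic energy in the gas phase.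

One pair remains: this second functional with another basis set. On the same geometries the climb comes to a 21.6 kcal/mol barrier at ωB97X-D/6-311+G(d,p)//B3LYP-D3(BJ)/def2-SVP in the gas phase, in electronic energy, above the reactant at its lowest located minimum. Across the step we have a -6.6 kcal/mol reaction energy at ωB97X-D/6-311+G(d,p)//B3LYP-D3(BJ)/def2-SVP in the gas phase, in electronic energy, between the reactant and the product, each at its lowest located minimum. With B3LYP-D3(BJ)/def2-SVP as the reference, ωB97X-D/6-311+G(d,p)//B3LYP-D3(BJ)/def2-SVP gives a barrier, counted from the reactant at its lowest located minimum, that is 5.3 kcal/mol higher, in electronic energy in the gas phase.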